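`[CH:3]#[N+:1][NH-:7].C=CC[CH:2]=[CH2:8]`

Which bonds have to be made, and which broken, among N1, C2, C3, N7 and C8? Read them off the reaction as drawn: `[CH:3]#[N+:1][NH-:7].C=CC[CH:2]=[CH2:8]>>C=CC[C@@H:2]1[CH:3]=[N:1][NH:7][CH2:8]1`. The step drawn here, read from left to right, is a 1,3-dipolar cycloaddition of a nitrile imine to an alkene. Take the left side one molecule at a time. In `[CH:3]#[N+:1][NH-:7]` you have a chain of three heavy atoms: C3 carries one hydrogen and a triple bond to N1, N1 carries a formal plus charge and is bonded to N7, and N7 carries one hydrogen and a formal minus charge. The partner, `C=CC[CH:2]=[CH2:8]`, is a chain of five carbons with a double bond at each end and a methylene group in the middle. Only one of those double bonds takes part, the one between C2 and C8. What sits on it? C8 is a methylene end with two hydrogens; C2 carries one hydrogen and the allyl group, which keeps its own double bond through the step as drawn. Now, what happens to the bonds? C3-C2 forms and N7-C8 forms: two new bonds, each joining an end of the three-atom chain to a carbon of the alkene. C2-C8 drops to a single bond. C3-N1, triple as drawn on the left, is a double bond on the right. Nothing breaks outright. And what do you get? You get `C=CC[C@@H:2]1[CH:3]=[N:1][NH:7][CH2:8]1`: a new five-membered ring of C2, C3, N1, N7 and C8, with the formal charges gone, the allyl group on C2, now a stereocentre as drawn, and a hydrogen still on N7. The geometries come from B3LYP-D3(BJ)/def2-SVP; the barriers, electronic energies in the gas phase, count from the separated molecules. This step's barrier reads 10.0 kcal/mol at M06-2X/def2-TZVP and 9.0 kcal/mol at ωB97M-V/def2-TZVP, a move by -1.0 kcal/mol. In its class, 173 steps computed alike, the same change comes to -1.2 kcal/mol in the median and to between -1.7 kcal/mol and -0.7 kcal/mol in eight of ten: this step lies inside that span. In eight of ten or more of these steps the class's median, added to the barrier at M06-2X/def2-TZVP, gave the barrier at ωB97M-V/def2-TZVP to within 0.5 kcal/mol: on a next step of the class computed alike allow for that much. On this step itself 10.0 kcal/mol with the median added gives 8.8 kcal/mol, 0.2 kcal/mol from the 9.0 kcal/mol at ωB97M-V/def2-TZVP: within that allowance.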